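`[CH:6]#[N+:7][NH-:1].c1cncc([C:2]#[CH:5])c1`

At the saddle point the reacting atoms N1, C2, C5, C6 and N7 close a ring of five atoms. Three of them come from `[CH:6]#[N+:7][NH-:1]`, where C6, N7 and N1 stand in a row, with the formal positive charge on N7 and the formal negative charge on N1. The other two are the alkyne carbons of `c1cncc([C:2]#[CH:5])c1`: C2 carries the pyridine ring, and C5 carries a hydrogen atom. Two bonds form in the step. C6-C5 forms between the two carbon atoms that each bear hydrogen, and N1-C2 forms between the nitrogen that bears hydrogen and the substituted alkyne carbon. The product `c1cncc(-[c:2]2[nH:1][n:7][cH:6][cH:5]2)c1` is drawn with neither formal charge, and in it the pyridine ring sits on the carbon next to the N-H group. The whole step reads `[CH:6]#[N+:7][NH-:1].c1cncc([C:2]#[CH:5])c1>>c1cncc(-[c:2]2[nH:1][n:7][cH:6][cH:5]2)c1`.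

The drawn structures tell which atoms join; they give no energy. How high does the saddle point stand above the two separate molecules? What does the closed ring return? And how does each number depend on the level at which it is evaluated? For these questions a convention is needed: barriers are counted from the separated molecules; unless something else is named they are given in electronic energy, in the gas phase, at B3LYP-D3(BJ)/def2-SVP. The saddle point and the minima on both sides were optimised at that level, and every other level treated below is a single point on those structures.

At the geometry's own level the step has a barrier in electronic energy above the separated molecules at B3LYP-D3(BJ)/def2-SVP in the gas phase that comes to 4.9 kcal/mol. The product side then stands at a reaction energy of -110.3 kcal/mol in electronic energy between the separate, relaxed molecules of the two sides at B3LYP-D3(BJ)/def2-SVP in the gas phase.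

The levels are taken here in the order of their names, starting with the one that shares its functional name with the optimisation. The single point there yields a barrier in electronic energy above the separated molecules at B3LYP/6-31G(d)//B3LYP-D3(BJ)/def2-SVP in the gas phase that comes to 8.9 kcal/mol. Against the starting value, in electronic energy in the gas phase, the change from B3LYP-D3(BJ)/def2-SVP to B3LYP/6-31G(d)//B3LYP-D3(BJ)/def2-SVP raises the barrier, counted from the separated molecules, by 3.9 kcal/mol. For the whole step this level gives a reaction energy of -105.6 kcal/mol in electronic energy between the separate, relaxed molecules of the two sides at B3LYP/6-31G(d)//B3LYP-D3(BJ)/def2-SVP in the gas phase.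

Next comes the level of the second functional family, for which the calculation finds a barrier in electronic energy above the separated molecules at PBE0-D3(BJ)/def2-TZVP//B3LYP-D3(BJ)/def2-SVP in the gas phase that comes to 6.2 kcal/mol. Here, in electronic energy in the gas phase, the change from B3LYP-D3(BJ)/def2-SVP to PBE0-D3(BJ)/def2-TZVP//B3LYP-D3(BJ)/def2-SVP raises the barrier, counted from the separated molecules, by 1.3 kcal/mol. It is accompanied by a reaction energy of -114.6 kcal/mol in electronic energy between the separate, relaxed molecules of the two sides at PBE0-D3(BJ)/def2-TZVP//B3LYP-D3(BJ)/def2-SVP in the gas phase.

Two levels remain, related in name. One of them puts the step at a barrier in electronic energy above the separated molecules at ωB97X-D/6-311+G(d,p)//B3LYP-D3(BJ)/def2-SVP in the gas phase that comes to 8.5 kcal/mol, and in electronic energy in the gas phase, the change from B3LYP-D3(BJ)/def2-SVP to ωB97X-D/6-311+G(d,p)//B3LYP-D3(BJ)/def2-SVP raises the barrier, counted from the separated molecules, by 3.6 kcal/mol. Its value for the whole step is a reaction energy of -112.1 kcal/mol in electronic energy between the separate, relaxed molecules of the two sides at ωB97X-D/6-311+G(d,p)//B3LYP-D3(BJ)/def2-SVP in the gas phase. With the other one the computed result is a barrier in electronic energy above the separated molecules at ωB97M-V/def2-TZVP//B3LYP-D3(BJ)/def2-SVP in the gas phase that comes to 8.3 kcal/mol. Beside it stands a reaction energy of -111.2 kcal/mol in electronic energy between the separate, relaxed molecules of the two sides at ωB97M-V/def2-TZVP//B3LYP-D3(BJ)/def2-SVP in the gas phase. As for the difference from the geometry's own level, in electronic energy in the gas phase, the change from B3LYP-D3(BJ)/def2-SVP to ωB97M-V/def2-TZVP//B3LYP-D3(BJ)/def2-SVP raises the barrier, counted from the separated molecules, by 3.4 kcal/mol.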